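Let us write the step on the board: `C=CC[N:2]=[N+:3]=[N-:6].O=[N+]([O-])[C:5]1=[CH:7]CCC1>>C=CC[N:2]1[N:3]=[N:6][C@@:5]2([N+](=O)[O-])CCC[C@@H:7]12`. Start with what sits around the reacting atoms. N2 carries the allyl group, and the terminal double bond of that group stays untouched on the right-hand side. The other partner is a five-membered carbocycle with one ring double bond, and that double bond joins C5 to C7. C5 bears the nitro group, while C7 bears a single hydrogen. On the right, N2-C7 and N6-C5 are new bonds, and C7-C5 and N2-N3 each drop to a single bond.

The step drawn here, read from left to right, is a 1,3-dipolar cycloaddition of an azide to an alkene.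

How high should we put the barrier, looking only at these drawings? The forecaster reasoned that the nitro group would lower the alkene's empty pi orbital and speed the addition. It reasoned that the bond from N6 to the nitro-bearing C5 would profit less from that orbital matching. The forecaster expected the new quaternary centre to push the barrier up as well. For the overall energy, the forecaster reasoned that trading two pi bonds for two sigma bonds should release a great deal. Lost conjugation between the nitro group and the alkene should take some of that back, and so should the bicyclic skeleton with its quaternary centre.

Now we need a convention: unless something else is named, an energy here is an electronic energy at ωB97M-V/def2-TZVP on geometries from B3LYP-D3(BJ)/def2-SVP in the gas phase and a barrier is counted from the separated molecules. For the saddle point, the calculation finds a barrier that comes to 13.5 kcal/mol above the separated molecules, in electronic energy at ωB97M-V/def2-TZVP//B3LYP-D3(BJ)/def2-SVP in the gas phase. On that height, the blind forecast of 21.0 kcal/mol for the barrier in electronic energy above the separated molecules at ωB97M-V/def2-TZVP//B3LYP-D3(BJ)/def2-SVP in the gas phase proved 7.5 kcal/mol too high.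

Let us walk along the kinds of energy. With zero-point energy we write a barrier that comes to 14.7 kcal/mol above the separated molecules, in electronic energy with zero-point energy at ωB97M-V/def2-TZVP//B3LYP-D3(BJ)/def2-SVP in the gas phase. Enthalpy comes next, as a barrier that comes to 14.0 kcal/mol above the separated molecules, in enthalpy at ωB97M-V/def2-TZVP//B3LYP-D3(BJ)/def2-SVP in the gas phase. For free energy we have a barrier that comes to 28.9 kcal/mol above the separated molecules, in free energy (harmonic, 1 atm) at ωB97M-V/def2-TZVP//B3LYP-D3(BJ)/def2-SVP in the gas phase.

The treatment of low modes after Grimme places each vibration's entropy between that of a harmonic oscillator and that of a free rotor, closer to the rotor the softer the vibration, and it leaves zero-point energy and enthalpy harmonic. That treatment yields a barrier that comes to 29.0 kcal/mol above the separated molecules, in free energy (low modes after Grimme, 1 atm) at ωB97M-V/def2-TZVP//B3LYP-D3(BJ)/def2-SVP in the gas phase. Turning to the other standard state, we have a barrier that comes to 27.0 kcal/mol above the separated molecules, in free energy (harmonic, 1 M) at ωB97M-V/def2-TZVP//B3LYP-D3(BJ)/def2-SVP in the gas phase. With the low modes treated after Grimme, the entry becomes a barrier that comes to 27.1 kcal/mol above the separated molecules, in free energy (low modes after Grimme, 1 M) at ωB97M-V/def2-TZVP//B3LYP-D3(BJ)/def2-SVP in the gas phase.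

Now we hold the geometries still and vary the method: with the saddle point and the minima on both sides kept as optimised at B3LYP-D3(BJ)/def2-SVP, the barrier in electronic energy above the separated molecules in the gas phase comes to 6.4 kcal/mol at B3LYP-D3(BJ)/def2-SVP, 7.0 kcal/mol at B3LYP-D3(BJ)/6-31G(d), 10.3 kcal/mol at M06-2X/6-31G(d) and 13.5 kcal/mol at ωB97M-V/def2-TZVP. Set against B3LYP-D3(BJ)/def2-SVP, B3LYP-D3(BJ)/6-31G(d)//B3LYP-D3(BJ)/def2-SVP moves the barrier, counted from the separated molecules, by 0.6 kcal/mol: the two values count as about the same; both barriers are in electronic energy in the gas phase. Set against B3LYP-D3(BJ)/def2-SVP, M06-2X/6-31G(d)//B3LYP-D3(BJ)/def2-SVP raises the barrier, counted from the separated molecules, by 3.9 kcal/mol; both barriers are in electronic energy in the gas phase.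

Where does the step lead? The path ends with a reaction energy of -25.1 kcal/mol between the minima at the two ends of the path, in electronic energy at B3LYP-D3(BJ)/def2-SVP in the gas phase. We also note a reaction energy of -29.7 kcal/mol between the minima at the two ends of the path, in electronic energy at ωB97M-V/def2-TZVP//B3LYP-D3(BJ)/def2-SVP in the gas phase. The calculation adds a reaction energy of -34.9 kcal/mol between the separate, relaxed molecules of the two sides, in electronic energy at ωB97M-V/def2-TZVP//B3LYP-D3(BJ)/def2-SVP in the gas phase. The blind forecast of -28.0 kcal/mol for the reaction energy in electronic energy between the separate, relaxed molecules of the two sides at ωB97M-V/def2-TZVP//B3LYP-D3(BJ)/def2-SVP in the gas phase proved 6.9 kcal/mol too high.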